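The first thing I check on a substrate like this is what hangs on the ring, so here is the reaction as drawn: `O=[C:3]1[CH:5]=[C:9](C(F)(F)F)[C@@H:1]1C1OCCO1>>O=[C:3]=[CH:5]/[C:9](C(F)(F)F)=[CH:1]\C1OCCO1`. The starting material is a cyclobutenone, a four-membered ring ketone with one double bond in the ring. C3 is the carbonyl carbon, and it is bonded to C5 on one side and to C1 on the other. C1 carries one hydrogen and a cyclic acetal, which is a masked aldehyde. That acetal is a five-membered ring with two oxygens, and it is joined to the four-membered ring through the carbon that sits between those oxygens. Next to C1 stands C9, which carries the trifluoromethyl group and is double-bonded to C5. C5 carries a single hydrogen.

Now read the reaction from left to right. One molecule goes in and one comes out, and the two are isomers. The four-membered ring opens at one bond: C3-C1 breaks. No new bond forms between atoms that were apart, and the other changes are shifts of bond order along the chain that is left. C3-C5 rises to a double bond, so C3 ends up double-bonded to both its oxygen and C5, and that is a ketene. C9-C1 rises to a double bond, and C5-C9 drops to a single bond. The trifluoromethyl group stays on C9 and the acetal stays on C1. C1 is a stereocentre in the reactant as drawn, and in the product it is an alkene carbon bearing one hydrogen and the acetal. The product is therefore a vinylketene.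

How high is the barrier to opening this ring? Energies are electronic, at B3LYP-D3(BJ)/def2-SVP; the barrier is counted from the minimum at the reactant end of the path; each number in a solvent rests on single points at the gas-phase geometries and is set against the gas phase; 0.5 kcal/mol or less counts as about the same. In the calculation, the ring opening has a barrier of 27.2 kcal/mol in the gas phase. With the conductor-like model, acetonitrile raises the barrier by 1.4 kcal/mol; toluene raises it by 0.8 kcal/mol. With SMD, acetonitrile raises the barrier by 1.8 kcal/mol; toluene raises it by 1.3 kcal/mol. The conductor-like model and SMD lie within 0.5 kcal/mol of each other in the barrier, for each solvent. The acetal ring on C1 is drawn intact on both sides of the reaction. The charges are IAO charges. The labelled atoms are the four carbons of the drawn four-membered ring, C1, C3, C5 and C9, and at them C3-C1 breaks, C3-C5 rises to a double bond, C9-C1 rises to a double bond and C5-C9 drops to a single bond. The labelled atoms bear 0.20 e more charge, whatever its sign, at the transition state than at the reactant end of the path. Of every 100 steps computed alike whose labelled atoms bear over 0.10 e more charge, signs aside, at the transition state, acetonitrile in the conductor-like model lowers the barrier in 64, leaves it about the same in 20 and raises it in 16: this step is one of the 16 with the higher barrier; in SMD acetonitrile raises this step's barrier.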